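A benzene ring carrying a nitro group sits on one reacting carbon, and a methyl group and a bromine sit on the two alkyne carbons of the partner: `O=[N+]([O-])c1cccc([C:8]#[N+:4][S-:9])c1.C[C:1]#[C:5]Br>>C[c:1]1[s:9][n:4][c:8](-c2cccc([N+](=O)[O-])c2)[c:5]1Br`. The step drawn here, read from left to right, is a 1,3-dipolar cycloaddition of a nitrile sulfide to an alkyne. In `O=[N+]([O-])c1cccc([C:8]#[N+:4][S-:9])c1` the reacting chain runs C8, N4, S9. C8 is triple-bonded to N4, N4 carries a formal positive charge, and S9, at the end of the chain, carries a formal negative charge and has no other neighbour. C8 bears the benzene ring as its one substituent. On that ring the nitro group stands meta to the carbon bearing C8, with one ring carbon between the two, and the ring has no further substituent. In `C[C:1]#[C:5]Br` C1 and C5 are joined by a triple bond. C1 bears the methyl group and C5 the bromine, and neither carbon has a hydrogen. The two ends of the alkyne differ, and the drawing pairs them one way. The C8-C5 bond forms between the carbon bearing the benzene ring and the carbon bearing bromine. The S9-C1 bond forms between sulfur and the carbon bearing methyl. C8-N4 and C5-C1, both drawn triple on the left, are no longer drawn triple on the right. The bond between nitrogen and sulfur is present on both sides. New in `C[c:1]1[s:9][n:4][c:8](-c2cccc([N+](=O)[O-])c2)[c:5]1Br` is a five-membered ring of C1, S9, N4, C8 and C5, with sulfur and nitrogen as neighbours and the methyl group, the bromine and the benzene ring on its three carbons. Both barriers are electronic energies in the gas phase, counted from the separated molecules, on geometries from B3LYP-D3(BJ)/def2-SVP. -9.5 kcal/mol: by so much this step's barrier moves from B3LYP/def2-SVP, 17.9 kcal/mol, to B3LYP-D3(BJ)/def2-SVP, 8.4 kcal/mol. For that change the class's median is -8.1 kcal/mol over 298 steps computed alike; eight of ten lie between -10.0 kcal/mol and -6.1 kcal/mol; this step lies inside that span. Add the class's median to a barrier at B3LYP/def2-SVP: in eight of ten or more of these steps the sum lay within 2.0 kcal/mol of the barrier at B3LYP-D3(BJ)/def2-SVP; on a next step of the class allow for as much. For this step the sum is 9.8 kcal/mol and the barrier at B3LYP-D3(BJ)/def2-SVP 8.4 kcal/mol: 1.4 kcal/mol apart, within the allowance.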